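Read the groups on the reacting carbons in `CC/[C:5](=[CH:2]\COC[CH:7]=[CH2:4])[CH:6]=[CH2:8]>>CC[C:5]1=[CH:6][CH2:8][CH2:4][C@@H:7]2COC[C@H:2]21`. C5 carries an ethyl group and a double bond to C2. C2 carries a methylene, an ether oxygen and a second methylene, and that chain ends at C7. C7 holds a double bond to the methylene end C4. C6 sits on C5 and holds a double bond to the methylene end C8. C2-C7 forms and C8-C4 forms, C5-C6 rises to a double bond, and C2-C5, C6-C8 and C7-C4 each drop to a single bond. The product carries a five-membered ring holding the ether oxygen, fused to a six-membered ring.

As drawn, from left to right, this step is an intramolecular Diels-Alder reaction.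

At the saddle point of this path the ring fusion is trans. The forecaster reasoned that the diene must pay to reach the shape it needs, and that the short tether adds a further cost. The forecaster judged the alkene at C7 unactivated, so no donor-acceptor pairing should lower the barrier. The forecaster thought the ethyl group on C5 would hardly matter. The trans fusion was thought to need a stretched tether, and that should cost more than the cis alternative. The forecaster reasoned that trading two pi bonds for two sigma bonds should release energy, and that the trans fusion and the lost conjugation should temper that release.

Now to the count itself. Unless something else is named, barriers are counted from the reactant at its lowest located minimum and given in electronic energy, in the gas phase, at ωB97M-V/def2-TZVP//B3LYP-D3(BJ)/def2-SVP. The climb to the saddle point comes to a barrier of 26.5 kcal/mol at ωB97M-V/def2-TZVP//B3LYP-D3(BJ)/def2-SVP in the gas phase, in electronic energy, above the reactant at its lowest located minimum. The blind forecast of 25.0 kcal/mol for the barrier in electronic energy above the reactant at its lowest located minimum at ωB97M-V/def2-TZVP//B3LYP-D3(BJ)/def2-SVP in the gas phase lies 1.5 kcal/mol under the calculated value and counts as a hit.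

The path also starts from a minimum of its own, and from that point the calculation has a barrier of 22.7 kcal/mol at ωB97M-V/def2-TZVP//B3LYP-D3(BJ)/def2-SVP in the gas phase, in electronic energy, above the minimum at the reactant end of the path.

The method can change as well. Keeping the structures of the saddle point and of the minima on both sides as B3LYP-D3(BJ)/def2-SVP gave them, the barrier in electronic energy above the reactant at its lowest located minimum in the gas phase is 22.1 kcal/mol at B3LYP-D3(BJ)/def2-SVP, 26.0 kcal/mol at B3LYP/6-31G(d), 21.8 kcal/mol at B3LYP-D3(BJ)/6-31G(d) and 26.5 kcal/mol at ωB97M-V/def2-TZVP. Two of those values can be set beside the one from the method that made the geometries. In electronic energy in the gas phase, the change from B3LYP-D3(BJ)/def2-SVP to B3LYP/6-31G(d)//B3LYP-D3(BJ)/def2-SVP raises the barrier, counted from the reactant at its lowest located minimum, by 3.9 kcal/mol. Then, with the dispersion term kept, in electronic energy in the gas phase, the change from B3LYP-D3(BJ)/def2-SVP to B3LYP-D3(BJ)/6-31G(d)//B3LYP-D3(BJ)/def2-SVP moves the barrier, counted from the reactant at its lowest located minimum, by 0.3 kcal/mol: the two values count as about the same.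

That leaves the product. The path closes with a reaction energy of -42.3 kcal/mol at ωB97M-V/def2-TZVP//B3LYP-D3(BJ)/def2-SVP in the gas phase, in electronic energy, between the minima at the two ends of the path. The same path shows a reaction energy of -39.1 kcal/mol at B3LYP-D3(BJ)/def2-SVP in the gas phase, in electronic energy, between the minima at the two ends of the path. The step has a reaction energy of -38.4 kcal/mol at ωB97M-V/def2-TZVP//B3LYP-D3(BJ)/def2-SVP in the gas phase, in electronic energy, between the reactant and the product, each at its lowest located minimum. The blind forecast of -36.0 kcal/mol for the reaction energy in electronic energy between the reactant and the product, each at its lowest located minimum at ωB97M-V/def2-TZVP//B3LYP-D3(BJ)/def2-SVP in the gas phase lies 2.4 kcal/mol over the calculated value.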